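`BrC=[C:3]=[O:9].O=[C:2]=[CH:7]C(F)(F)F`

Two bonds have to be made, and none has to break. C7-C3 forms, joining the end carbon of the trifluoromethyl ketene to the central carbon of the bromo ketene. C2-O9 forms, joining the central carbon of the trifluoromethyl ketene to the oxygen of the bromo ketene. C7-C2 drops to a single bond, and C3-O9 drops to a single bond.

The bromo ketene is `[O:9]=[C:3]=CBr`. Its central carbon C3 has double bonds to O9 and to an end carbon, and that end carbon carries one hydrogen and the bromine. The bromine therefore stands one atom away from C3, on a carbon that does not become part of the new ring. The trifluoromethyl ketene is `O=[C:2]=[CH:7]C(F)(F)F`. Its central carbon C2 has double bonds to an oxygen and to C7, and C7 carries one hydrogen and the trifluoromethyl group, which stands directly on a reacting atom.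

The product is `O=[C:2]1[O:9]/[C:3](=C/Br)[C@H:7]1C(F)(F)F`, with a four-membered ring of three carbons and one oxygen. Going round the ring from C2, the atoms are O9, C3 and C7, and C7 is bonded back to C2. C2 keeps its own oxygen as a carbonyl outside the ring, and O9 is the ring oxygen. C3 carries a double bond outside the ring to the bromine-bearing carbon, which still has its hydrogen and its bromine. C7 has four different neighbours: C2, C3, its hydrogen and the trifluoromethyl group.

35 reactions that we have computed ourselves make up a card of this reaction's class: each, as drawn, a [2+2] cycloaddition of two ketenes to a 4-alkylidene beta-lactone (the diketene type), each with a path that joins its two ends; all of them pair two monosubstituted ketenes, have an acceptor group, an alkyl group or a group bound through O, N, S or Se as their varied group, and have 11 to 14 non-hydrogen atoms in all. At ωB97M-V/def2-TZVP//B3LYP-D3(BJ)/def2-SVP in the gas phase, all energies are electronic; a barrier counts from the separated molecules. On the card the middle eight tenths of the barriers run from 11.2 kcal/mol to 25.5 kcal/mol, around a median of 18.5 kcal/mol. Tried on its own members, each left out in turn, the median of the others misses the calculated barrier by 4.8 kcal/mol on the mean; 26% of these estimates lie within two kcal/mol. For this reaction the estimate, the median of the other members, is 18.4 kcal/mol. The calculation gives a barrier of 24.9 kcal/mol. Against the card's middle eight tenths this barrier lies inside the span. At 6.5 kcal/mol too low, the estimate's miss is larger than the card's mean error of 4.8 kcal/mol. At the saddle point, C7-C3 measures 1.63 Å to 1.89 Å in eight of ten of the card's reactions, 1.71 Å by the card's estimate and 1.90 Å in the calculation; C2-O9 measures 2.35 Å to 2.48 Å in eight of ten of the card's reactions, 2.41 Å by the card's estimate and 2.21 Å in the calculation. The saddle point is early, judged by how far the bond changes have come.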